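Student: How high is the barrier when the hydroxyl group in `CCC(O)[C-]=[NH2+]` shifts to the neighbouring carbon, and what does the saddle point look like?

Tutor: Let us begin with somebody who saw only the drawings. The forecaster thought of the step as a shift of the hydroxyl group from one carbon to the next. The forecaster pictured the carbon that receives it as a carbene, and it reasoned that the vacant orbital there would be filled in part by the lone pair of the amino nitrogen. The oxygen was expected to reach over with a lone pair and to be bound partly to both carbons in a ring of three atoms. The forecaster judged that oxygen should bridge two carbons with ease, and it reasoned that the ring itself would therefore cost little. Against that, the forecaster argued that the oxygen would have to push against the nitrogen's donation, and that the bond between carbon and nitrogen would have to uncouple in part. The forecaster expected a product that should be the more stable side, and it reasoned that this would pull the saddle point toward the reactant. The forecaster concluded that the loosening at nitrogen should hold against that pull, so it guessed a central transition state. For the two bonds to oxygen it expected the breaking one to be stretched and the forming one to be still the longer of the two.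

Now the drawings themselves, in labelled form: `CC[CH:5]([C-:8]=[NH2+:2])[OH:7]>>CC/[CH:5]=[C:8](/[OH:7])[NH2:2]`. In the reactant O7 is bonded to C5, which also bears the ethyl group, and C8 carries the formal negative charge next to the positively charged N2. In the product O7 and N2 both stand on C8. So C8-O7 forms and C5-O7 breaks. C8-C5 rises to a double bond, and C8-N2 drops to a single bond. C5, C8 and O7 make up the ring of three atoms at the saddle point.

For the geometry of that ring the calculation gives 1.86 Å for C8-O7 and 1.95 Å for C5-O7 at the transition state. The forecaster's guess that the forming bond would still be the longer of the two did not hold. A word on what the next figures mean: charges are IAO charges and bond orders are Wiberg bond orders in the IAO basis, at B3LYP-D3(BJ)/def2-SVP on the data set's geometries. The calculation gives a bond order of 0.52 for C8-O7 at the transition state and a bond order of 0.45 for C5-O7. For the two bonds that flank C8 it gives a bond order of 1.35 for C8-N2 and a bond order of 1.36 for C8-C5. On how far the changes have come: on average the two forming and breaking bonds stand at 52% of their change in bond order.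

Next the energies, and a convention for them: unless something else is named, an energy here is an electronic energy at B3LYP-D3/TZVP in the gas phase, and a barrier is counted from the reactant as the data set optimised it on its own. The energies are the RGD1 data set's own, at B3LYP-D3/TZVP; the set assigned the saddle point to this reaction with a trained classifier and reports no path followed from it at a DFT level; bond orders and charges are ours, at B3LYP-D3(BJ)/def2-SVP on the data set's geometries. The calculation gives a barrier of 49.5 kcal/mol in electronic energy at B3LYP-D3/TZVP in the gas phase (above the reactant as the data set optimised it on its own). Between the two sides it gives a reaction energy of -33.6 kcal/mol in electronic energy at B3LYP-D3/TZVP in the gas phase (between the molecules of the two sides, each as the data set optimised it on its own). For the way back it gives a reverse barrier of 83.1 kcal/mol in electronic energy at B3LYP-D3/TZVP in the gas phase (above the product as the data set optimised it on its own).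

That leaves the verdicts, item by item. On the height: the blind forecast of 28.0 kcal/mol for the barrier in electronic energy at B3LYP-D3/TZVP in the gas phase (above the reactant as the data set optimised it on its own) came out 21.5 kcal/mol too low. On the position of the saddle point: the blind forecast that the transition state would be central holds: this is a central transition state. On the new bond to oxygen: the blind forecast of 1.90 Å for C8-O7 at the transition state came out 0.04 Å too long, which counts as a hit. On the old bond to oxygen: the forecast of 1.80 Å for C5-O7 came out 0.15 Å too short, which counts as a hit.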